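`C[C@@H]1[C@]2(C)[CH2:1][C@@H:8]2[O:4]1`

The bonds change in a ring of three atoms at the saddle point: C1, C8 and the hydrogen H8 that passes between the two carbons. The step is `C[C@@H]1[C@]2(C)[CH2:1][C@@H:8]2[O:4]1>>C[C@@H]1C(C)([CH3:1])[C-:8]=[O+:4]1`.

What do the drawn structures say? In the reactant `C[C@@H]1[C@]2(C)[CH2:1][C@@H:8]2[O:4]1`, C1 is a methylene group bonded to C8, and C8 carries H8 and the ring oxygen O4. In the product `C[C@@H]1C(C)([CH3:1])[C-:8]=[O+:4]1`, C1 has become a methyl group. C1-H8 forms, C8-H8 breaks and C8-C1 breaks. The product is drawn with a negative formal charge on C8 and a positive one on O4, and O4-C8 rises to a double bond. The small carbon ring of the reactant is opened, while the ring that contains O4 remains.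

How high is the saddle point above the reactant, and what remains at the product end? An energy needs its convention before it can be read: the level is B3LYP-D3(BJ)/def2-SVP in the gas phase and the energies are given in electronic energy, unless something else is named; a barrier is counted from the minimum at the reactant end of the path. For this hydrogen shift the calculation gives a barrier of 55.2 kcal/mol in electronic energy above the minimum at the reactant end of the path at B3LYP-D3(BJ)/def2-SVP in the gas phase. For the product side it gives a reaction energy of 27.5 kcal/mol in electronic energy between the minima at the two ends of the path at B3LYP-D3(BJ)/def2-SVP in the gas phase.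

What does the same functional give when its dispersion term is left out? The calculation then gives a barrier of 55.4 kcal/mol in electronic energy above the minimum at the reactant end of the path at B3LYP/def2-SVP//B3LYP-D3(BJ)/def2-SVP in the gas phase. The product side comes out as a reaction energy of 28.3 kcal/mol in electronic energy between the minima at the two ends of the path at B3LYP/def2-SVP//B3LYP-D3(BJ)/def2-SVP in the gas phase. As for the term itself, at B3LYP-D3(BJ)/def2-SVP, in electronic energy, the D3(BJ) dispersion term moves the barrier, counted from the minimum at the reactant end of the path, by 0.2 kcal/mol, which counts as about the same.

What does another functional with another basis set give for the same step? Here the calculation gives a barrier of 54.3 kcal/mol in electronic energy above the minimum at the reactant end of the path at ωB97M-V/def2-TZVP//B3LYP-D3(BJ)/def2-SVP in the gas phase. For the product side it gives a reaction energy of 25.3 kcal/mol in electronic energy between the minima at the two ends of the path at ωB97M-V/def2-TZVP//B3LYP-D3(BJ)/def2-SVP in the gas phase.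

How does that barrier stand against the one at the geometry's own level? The calculation shows that going from B3LYP-D3(BJ)/def2-SVP to ωB97M-V/def2-TZVP//B3LYP-D3(BJ)/def2-SVP, in electronic energy in the gas phase, moves the barrier, counted from the minimum at the reactant end of the path, by 0.9 kcal/mol, which counts as about the same.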